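Notes to self on the oxygen shift in `CN[C:3](=[O:2])[C:6]#[CH:1]`, which ends as `CN[C:3]#[C:6][CH:1]=[O:2]`.

Start with what sits where. C3 is the amide carbon: it carries the oxygen O2 as a carbonyl, the methylamino nitrogen, and the alkyne carbon C6. C6 is triply bonded to C1, and C1 is the terminal carbon with one hydrogen. In the product O2 stands on C1, which has become a formyl carbon, and the triple bond is drawn between C3 and C6, with the nitrogen still on C3. Two bonds do the main work: O2-C1 forms and C3-O2 breaks. The reacting atoms O2, C3, C6 and C1 make a ring of four atoms at the transition state.

What would one say from the drawings alone? The forecaster reasoned that a four-membered cyclic arrangement gives poor orbital overlap and that the amide's stabilization would be lost as the old carbon-oxygen bond weakens. It reasoned that the methylamino group would help only slightly, and it therefore expected a costly step. The forecaster judged the product to be less stable than the reactant, so it expected a late transition state. On sequence, the forecaster pictured the oxygen attaching to the terminal carbon while the old bond should still be largely intact. It expected the old bond to give way afterwards, so the path would run in two stages through one transition state: closing of the bridge, then rupture.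

Now along the path. Conventions to keep straight: energies are given in electronic energy at B3LYP-D3(BJ)/def2-SVP in the gas phase, unless something else is named, and a barrier is counted from the minimum at the reactant end of the path. Also, the bond orders are of Wiberg's kind, in the IAO basis.

At the reactant end of the bond-changing stretch, the thing to look at is how close O2 stands to C1 and what the carbonyl looks like. The calculation gives the following there: 2% into the stretch of the path in which the bonds change, the electronic energy at B3LYP-D3(BJ)/def2-SVP in the gas phase stands at 56.8 kcal/mol above the minimum at the reactant end of the path; O2-C1 is 2.13 Å long (bond order 0.14), C3-O2 is 1.25 Å long (1.53).

Next question: where is the top? According to the calculation, the transition state comes at 76% of the stretch of the path in which the bonds change. On the position: the blind forecast that the transition state would be late holds: judged by how far the bond changes have come, the transition state is late.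

How high is it? The calculation finds a barrier of 83.4 kcal/mol in electronic energy above the minimum at the reactant end of the path at B3LYP-D3(BJ)/def2-SVP in the gas phase. A single-point check on the same geometry yields a barrier of 80.1 kcal/mol in electronic energy above the minimum at the reactant end of the path at ωB97M-V/def2-TZVP//B3LYP-D3(BJ)/def2-SVP in the gas phase. On the height: the blind forecast of 50.0 kcal/mol for the barrier in electronic energy above the minimum at the reactant end of the path at B3LYP-D3(BJ)/def2-SVP in the gas phase came out 33.4 kcal/mol too low.

Then the two oxygen bonds against each other. By the calculation, O2-C1 reaches half of its change at 62% of the stretch of the path in which the bonds change, and C3-O2 reaches half of its change at 60% of that stretch. On the sequence: the blind forecast that O2-C1 would change before C3-O2 along the path stays open: the calculation does not settle it. On the shape of the path: the forecast that the path would run in two stages holds: the path runs in two stages through a single transition state, with no minimum between them.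

Finally the product end of the stretch, where the points to check are the new formyl carbon-oxygen bond and what remains between O2 and the old amide carbon. In the calculation, 98% into the stretch of the path in which the bonds change, the electronic energy at B3LYP-D3(BJ)/def2-SVP in the gas phase stands at 67.8 kcal/mol above the minimum at the reactant end of the path; O2-C1 is 1.25 Å long (bond order 1.66), C3-O2 is 2.08 Å long (0.15).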